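Read off the drawing, three bonds form or break in `C[C:1]1=[N:2]C[CH2:7][CH:4]=[N:6]1>>C[C:1]1=[N:6][CH2:4][CH:7]2C[N:2]12`. The starting material is a six-membered ring holding two carbon-nitrogen double bonds, with a methyl group on the carbon between the two nitrogens. The product is bicyclic, a three-membered ring with nitrogen joined onto a five-membered ring. C4-H7 forms, C7-N2 forms and C7-H7 breaks.

Reactant end of the path, transition state, product end: in that order, the named atoms' IAO charges, at B3LYP-D3(BJ)/def2-SVP, in e: H7 0.14, 0.23, 0.14; C7 -0.29, -0.08, -0.04; N2 -0.31, -0.37, -0.30; C1 0.25, 0.25, 0.25; N6 -0.30, -0.42, -0.32; C4 0.06, -0.08, -0.15.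

C4 is the imine carbon of the ring that carries one hydrogen in the starting material and ends as a methylene group beside N6. By the computed charges, the largest shift toward negative charge among the named atoms on the way to the transition state is C4's: 0.14 e. C7 is the ring methylene carbon next to C4, and in the product it is the carbon shared by both rings. For this atom the calculation finds that on the way to the transition state C7 has become more positive by 0.21 e: the largest such shift among the named atoms.

Again reactant end, transition state, product end of the path: the Wiberg orders (IAO basis, at B3LYP-D3(BJ)/def2-SVP) of the bonds that change: C4-H7 0.00, 0.64, 0.94; C7-N2 0.02, 0.26, 0.94; C7-H7 0.95, 0.25, 0.00; C1-N2 1.82, 1.55, 1.01; C1-N6 1.05, 1.34, 1.84; C4-N6 1.87, 1.22, 1.02.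

H7 is one of the two hydrogens on the methylene carbon C7, and N2 is the ring nitrogen that stands one methylene group away from C7. In the computed bond orders, of the bonds that form or break, C7-H7, which breaks, has come furthest at the transition state, 74% of its change in bond order, and C7-N2, which forms, least, 26%. In the mode that belongs to the single imaginary frequency of 975i cm-1 at the transition state, C7-H7 has the largest share of the stretching of the three forming and breaking bonds: 87%. The Wiberg orders of an atom's own changing bonds, summed at the reactant end of the path, then at the transition state, then at the product end: C4 (C4-H7 and C4-N6): 1.87, 1.86, 1.96, with a value at the transition state that is neither its lowest nor its highest by as much as 0.10; C7 (C7-N2 and C7-H7): 0.97, 0.51, 0.94, with its lowest value at the transition state.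

For the hydrogen H7 to pass from C7 to C4 while the three-membered ring closes at N2, the calculation gives a barrier of 64.5 kcal/mol in electronic energy above the minimum at the reactant end of the path at ωB97M-V/def2-TZVP//B3LYP-D3(BJ)/def2-SVP in the gas phase.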